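What can I read off this step from its drawing alone?

Start with the groups on the reacting atoms in `C[C:5](=O)[N:8](C)/[CH:7]=[N:2]/c1ccncc1>>C[C:5](=O)[N:2](c1ccncc1)/[CH:7]=[N:8]/C`. N8 bears a methyl group, the carbon C7 and the acetyl group, whose carbonyl carbon C5 also carries a methyl group and the carbonyl oxygen. C7 bears one hydrogen and is double-bonded to N2. N2 bears a pyridine ring, six-membered and joined through the ring carbon opposite the ring nitrogen. The step drawn here, read from left to right, is a 1,3-shift of an acyl group between the two nitrogens of an amidine. The chain of N8, C7 and N2 is the amidine, and C5 stands on its N8 end. At C5, the new bond C5-N2 forms and C5-N8 breaks. Within the chain, N8-C7 rises to a double bond and C7-N2 drops to a single bond. In the product, N2 bears the acetyl group, the pyridine ring and C7, and N8 bears its methyl group and a double bond to C7.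

In this class one molecule passes through the saddle point; its barriers here are measured from the reactant at its lowest located minimum, at B3LYP-D3(BJ)/def2-SVP, gas phase, on that level's own geometries and harmonic frequencies. Zero-point energy is what a molecule's vibrations keep at absolute zero; a barrier takes in its change from starting point to saddle point. On this step a correction of -2.0 kcal/mol links the electronic barrier, 38.7 kcal/mol, to the barrier with zero-point energy, 36.7 kcal/mol. Over 86 counted steps of the class: a median correction of -1.8 kcal/mol, -2.1 kcal/mol to -1.4 kcal/mol for four in five; this step's correction lies inside that range. A margin of 0.4 kcal/mol around the electronic barrier less 1.8 kcal/mol took in at least four in five of these steps: keep it for a further step. Here: 38.7 kcal/mol less 1.8 kcal/mol leaves 36.9 kcal/mol, against 36.7 kcal/mol computed: 0.2 kcal/mol apart, inside the margin.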